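What could the forecaster see, and what not? It saw the drawn structures, the list of changing bonds, the level and the medium; it saw none of the numbers. The reactant `O=[C:2]1[N:6]=[CH:5]O[CH2:8]1` is a five-membered ring. In it C8 is a methylene carbon bonded to the carbonyl carbon C2 and to the ring oxygen, and C5 sits between that oxygen and N6. The product `O=[C:2]=[N:6][CH:5]1O[CH2:8]1` is a three-membered ring of C5, C8 and oxygen, with an isocyanate group attached to C5 through N6. Between the two pictures C8-C5 forms and C8-C2 breaks. The reacting atoms C8, C2, N6 and C5 make up a ring of four atoms at the saddle point.

What did the forecaster make of this? The forecaster reasoned that the new cumulated double bond of the isocyanate was the only driving force. It thought that a comfortable five-membered ring would be given up for a three-membered ether. The forecaster pictured C8 bridging C2 and C5 with weak bonds to both, and it reasoned that no donor group on C8 would steady any charge there, a mistaken premise, since C8 bears the ring oxygen, a lone-pair donor. The forecaster concluded that the product should lie above the reactant and that the barrier should be high. The forecaster inferred that the transition state should look like the product. It expected C8-C2 to be largely broken there, and it expected C8-C5 to be the more advanced of the two.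

What has to be known first is the geometry of the saddle point. The calculation gives 1.88 Å for C8-C5 and 2.13 Å for C8-C2 at the transition state. A distance says only so much about bonding, and a second measure needs a definition: by bond order is meant the Wiberg bond order in the IAO basis, by charge the IAO charge, at B3LYP-D3(BJ)/def2-SVP on the data set's geometries. On that measure the calculation gives C8-C5 with a bond order of 0.45 at the transition state and C8-C2 with a bond order of 0.30. How far has each come between reactant and product? On the two shares: C8-C5 stands at 45% of its change in bond order, and C8-C2 stands at 67% of its change in bond order. The forecast that C8-C5 would be the more advanced bond does not hold on these shares. On their average: the two forming and breaking bonds have made 56% of their change in bond order on average. The two bonds to nitrogen belong to the same four-membered ring, and there the calculation gives C2-N6 with a bond order of 1.51 and C5-N6 with a bond order of 1.19. Where does the charge sit on the three carbons? The calculation puts -0.26 e on C8, 0.50 e on C2 and 0.32 e on C5.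

Now the energies, and before them the convention: the level is B3LYP-D3/TZVP in the gas phase and the energies are given in electronic energy, unless something else is named; a barrier is counted from the reactant as the data set optimised it on its own. The energies are the RGD1 data set's own, at B3LYP-D3/TZVP; the set assigned the saddle point to this reaction with a trained classifier and reports no path followed from it at a DFT level; bond orders and charges are ours, at B3LYP-D3(BJ)/def2-SVP on the data set's geometries. How high is the climb? The calculation gives a barrier in electronic energy at B3LYP-D3/TZVP in the gas phase (above the reactant as the data set optimised it on its own) that comes to 82.0 kcal/mol. Where does the product stand? The calculation gives a reaction energy in electronic energy at B3LYP-D3/TZVP in the gas phase (between the molecules of the two sides, each as the data set optimised it on its own) that comes to 18.9 kcal/mol. And the way back? For the back reaction the calculation gives a reverse barrier of 63.0 kcal/mol in electronic energy at B3LYP-D3/TZVP in the gas phase (above the product as the data set optimised it on its own).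

What remains is the account, item by item. On the forming bond: the blind forecast of 1.90 Å for C8-C5 at the transition state is 0.02 Å longer than the calculated value and counts as a hit. On the breaking bond: the forecast of 2.10 Å for C8-C2 is 0.03 Å shorter than the calculated value and counts as a hit. On the position of the saddle point: the blind forecast that the transition state would be late does not hold: this is a central transition state. On the barrier: the blind forecast of 60.0 kcal/mol for the barrier in electronic energy at B3LYP-D3/TZVP in the gas phase (above the reactant as the data set optimised it on its own) lies 22.0 kcal/mol under the calculated value.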